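The reactant end of the path holds two partners, the azide `CSc1ccc([N:8]=[N+:3]=[N-:6])cc1` and the alkene `O=C[CH:9]=[CH2:5]`. The step as drawn is `CSc1ccc([N:8]=[N+:3]=[N-:6])cc1.O=C[CH:9]=[CH2:5]>>CSc1ccc([N:8]2[N:3]=[N:6][CH2:5][C@@H:9]2C=O)cc1`. The step drawn here, read from left to right, is a 1,3-dipolar cycloaddition of an azide to an alkene.

The azide is a chain of three nitrogen atoms, N8, N3 and N6. N8 carries the benzene ring, and that ring bears a methylthio group in the para position. The drawing places a formal positive charge on N3 and a formal negative charge on N6. In the alkene, C9 carries the aldehyde group and C5 is the terminal methylene carbon, with two hydrogens. Two bonds form: N8-C9 links one end of the azide to the carbon bearing the aldehyde group, and N6-C5 links the other end to the methylene carbon. These new bonds close a ring of five atoms, made up of N8, N3, N6, C5 and C9, and the formal charges are absent from the drawn product. Within that ring, N8-N3 drops to a single bond and C9-C5 drops to a single bond. No atom is lost or gained: the product holds every atom of both partners, and the aldehyde group and the benzene ring stand outside the new ring, on C9 and N8.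

For the energies along the path, what follows is electronic energy at B3LYP-D3(BJ)/def2-SVP in the gas phase wherever nothing else is named, with each barrier counted from the complex of the two partners. Charges are IAO charges and bond orders are Wiberg bond orders in the IAO basis.

The bonds to watch are N8-C9 and N6-C5. Where does the transition state lie? The transition state comes at 47% of the stretch of the path in which the bonds change. At 47% of the stretch of the path in which the bonds change the electronic energy at B3LYP-D3(BJ)/def2-SVP in the gas phase is 16.9 kcal/mol above the complex of the two partners, with N8-C9 at 2.20 Å (bond order 0.29), N6-C5 at 1.98 Å (0.46).

How high is the barrier? The calculation gives a barrier of 16.9 kcal/mol in electronic energy above the complex of the two partners at B3LYP-D3(BJ)/def2-SVP in the gas phase, beside a barrier of 21.6 kcal/mol in electronic energy above the complex of the two partners at ωB97M-V/def2-TZVP//B3LYP-D3(BJ)/def2-SVP in the gas phase.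

How far have the bond changes come at this saddle point? Judged by how far the bond changes have come at the transition state, 38% on average (under 40% early, over 60% late), the transition state is early; the per cent of the stretch says where it lies on the way, which is another measure. At the transition state the reacting atoms form a ring of five atoms, and the shape is s-trans: the carbonyl group on C9 has its oxygen on the side of its bond to C9 away from the double bond C9-C5. The path has a single stage.

The next point to look at concerns the same four atoms, N8, C9, N6 and C5. At 98% of the stretch of the path in which the bonds change the electronic energy at B3LYP-D3(BJ)/def2-SVP in the gas phase is 7.8 kcal/mol below the complex of the two partners, with N8-C9 at 1.61 Å (bond order 0.86), N6-C5 at 1.50 Å (0.97). At 98% of that stretch the path is not yet at its end: the energy there lies 10.4 kcal/mol above the minimum at the product end of the path. The step has a reaction energy in electronic energy between the minima at the two ends of the path at B3LYP-D3(BJ)/def2-SVP in the gas phase that comes to -18.2 kcal/mol.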